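A trifluoroacetyl group and two methyl groups sit on or beside the reacting atoms, as the drawn reaction shows: `O=C(C(F)(F)F)[C:7]1=[CH:2][CH:3]=[CH:13][CH2:9][CH2:5]1.C[C:1]#[C:11]C>>O=C(C(F)(F)F)[c:7]1[cH:2][cH:3][cH:13][cH:9][cH:5]1.C/[CH:1]=[CH:11]\C`. As drawn, from left to right, this step is a transfer of two hydrogens from a cyclohexadiene to an alkyne, drawn as one step. The first reactant has a six-membered carbon ring with two neighbouring methylene carbons, C9 and C5, which carry the transferred hydrogens H9 and H5. C5 is bonded to C7, and C7 is doubly bonded to C2 and bears the trifluoroacetyl group through its carbonyl carbon, which in turn bears the trifluoromethyl group. C9 is bonded to C13, the end of the ring's other double bond, C3-C13. A single bond, C2-C3, joins the two double bonds of the diene. The second reactant is a symmetrical alkyne: C1 and C11 are triply bonded, each bears one methyl group, and neither bears a hydrogen. In the step, two bonds break, H9-C9 and C5-H5, and two bonds form, H9-C1 and H5-C11. H9 passes from C9 to C1, and H5 passes from C5 to C11. The new ring of the products is a benzene ring, in which C9 and C5 each bear one hydrogen. The new alkene has a double bond C1-C11, with the two methyl groups cis across it, and C1 and C11 each bear one methyl group and one hydrogen. Barriers from the separated molecules, in electronic energy, in the gas phase, on geometries optimised at B3LYP-D3(BJ)/def2-SVP. The barrier of this step: 35.4 kcal/mol at M06-2X/def2-TZVP; 35.2 kcal/mol at ωB97M-V/def2-TZVP; the move, -0.2 kcal/mol. In its class 46 steps are computed alike, median move 0.0 kcal/mol; eight of ten of those steps lie between -0.4 kcal/mol and +0.6 kcal/mol: this step lies inside that span. A small median move, 0.0 kcal/mol: the allowance is what to mind; take the barrier at M06-2X/def2-TZVP of a next step computed alike and add the median of its class; the barrier at ωB97M-V/def2-TZVP should lie within 0.6 kcal/mol of that: for eight of ten or more of the counted steps the allowance was enough. Before anything is added, this step's two barriers stand 0.2 kcal/mol apart; counting the median in, the sum is 35.4 kcal/mol, the distance 0.2 kcal/mol: within the allowance. The 46 steps counted include this step.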